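What can be read off the drawing before any energy is known? The phenyl member is `C[C:9](c1ccccc1)=[N+:6]=[N-:2].c1coc([C:8]#[CH:1])n1>>C[C@@:9]1(c2ccccc2)[N:6]=[N:2][C:8](c2ncco2)=[CH:1]1`. On the diazo carbon C9 sit a methyl group and a phenyl group; the alkyne carbon C8 bears an oxazole ring, and C1 bears a hydrogen atom. The ethyl member starts from `CC[C:9](C)=[N+:6]=[N-:2]` and meets the same alkyne, `[CH:1]#[C:8]c1ncco1`. One group differs, and it stands directly on C9, an atom that gains a bond. C9-C1 forms at one end of the diazo unit, N2-C8 forms at the other, and a five-membered ring closes through N6.

What can a swap at C9 do to the barrier? At this stage there is only reasoning from the structures. The forecaster thought the oxazolyl ring would leave the alkyne moderately electron-poor, and it reasoned that a more electron-rich dipole should then react faster. It reasoned that the alkyl groups on C9 would push electron density onto the dipole. The forecaster expected a phenyl group to spread the negative character of the diazo carbon into the ring and to stabilize the reactant. It expected that stabilization to be largely lost along the way to the transition state. The forecaster concluded that the ethyl member should have the lower barrier, and it guessed a size for the gap.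

Unless the sentence names something else, read every energy as electronic energy at ωB97M-V/def2-TZVP on geometries from B3LYP-D3(BJ)/def2-SVP in the gas phase and every barrier as measured from the separated molecules. On the order of the two barriers, the blind forecast that the ethyl member would have the lower barrier holds: the barrier in electronic energy above the separated molecules at ωB97M-V/def2-TZVP//B3LYP-D3(BJ)/def2-SVP in the gas phase for the phenyl member, 12.2 kcal/mol, is higher than that for the ethyl member, 8.5 kcal/mol. The blind forecast of 3.0 kcal/mol for the gap by which the ethyl member would lie below the other, both barriers taken in electronic energy above the separated molecules at ωB97M-V/def2-TZVP//B3LYP-D3(BJ)/def2-SVP in the gas phase, came out 0.7 kcal/mol too small, which counts as a hit. Member against member, the barrier in electronic energy above the separated molecules at ωB97M-V/def2-TZVP//B3LYP-D3(BJ)/def2-SVP in the gas phase of the ethyl member lies 3.7 kcal/mol below that of the phenyl member.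

A gap between two barriers leaves the structures behind it open. What has to be known next is how each transition state is built, and that takes bond orders and charges. Charges are IAO charges and bond orders are Wiberg bond orders in the IAO basis, at B3LYP-D3(BJ)/def2-SVP. The group varies at C9, and the bonds to ask about are C9-C1 and N2-C8: how far has each come, and what charge do the reacting atoms carry in each member? The two members are about the same in the mean share of their change in bond order that the two forming bonds have made, the charge on C9, the charge on N2, the charge on C1 and the charge on C8, all at the transition state. Where do the two saddle points stand on the path? The transition state is early in both members. How do the two forming bonds stand against each other in the ethyl member? C9-C1 is further along than N2-C8 at the transition state of the ethyl member. How evenly do the two bonds change in each member? The synchronicity at the transition state of the phenyl member, 0.75, is larger than that at the transition state of the ethyl member, 0.67.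

Where does each reaction end once the ring is closed? The reaction energy in electronic energy between the separate, relaxed molecules of the two sides at ωB97M-V/def2-TZVP//B3LYP-D3(BJ)/def2-SVP in the gas phase for the ethyl member, -63.3 kcal/mol, is lower than that for the phenyl member, -56.0 kcal/mol. One doubt remains: how much of the gap between the barriers hangs on the level used? The barrier in electronic energy above the separated molecules at B3LYP-D3(BJ)/def2-SVP in the gas phase for the phenyl member, 9.6 kcal/mol, is higher than that for the ethyl member, 5.3 kcal/mol.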